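Exam question: which bonds change, where does the transition state lie, and how high is the barrier on the way from `COc1ccccc1[N:7]=[N+:9]=[N-:1]` and `C[C:2]#[C:4]Br` to `COc1ccccc1-n1nnc(C)c1Br`?

In the azide `COc1ccccc1[N:7]=[N+:9]=[N-:1]` a benzene ring carries the azide chain, and the methoxy group sits on the ring carbon next to the one bonded to N7. The chain runs N7, N9, N1: N7 is bonded to the benzene ring, N9 bears the formal plus charge, and N1 bears the formal minus charge at the open end of the chain. In `C[C:2]#[C:4]Br` a triple bond joins C2 and C4; C2 bears a methyl group and C4 bears the bromine atom. With labels on the reacting atoms, the whole change is `COc1ccccc1[N:7]=[N+:9]=[N-:1].C[C:2]#[C:4]Br>>COc1ccccc1-[n:7]1[n:9][n:1][c:2](C)[c:4]1Br`.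

The product holds a five-membered ring of three nitrogen atoms and two carbon atoms. Going round that ring, N9 stands between N7 and N1, and C4 stands between N7 and C2. N7 keeps the methoxy-bearing benzene ring, C2 keeps the methyl group and C4 keeps the bromine atom, so the bromine-bearing carbon lies next to the nitrogen that carries the benzene ring. Two bonds form, N7-C4 and N1-C2. Every atom of both reactants stands in the product.

Three questions are open. Where on the path does the transition state lie? How high is the barrier? And do N7-C4 and N1-C2 change together, or one after the other?

What follows is electronic energy at B3LYP-D3(BJ)/def2-SVP in the gas phase wherever nothing else is named, with each barrier counted from the complex of the two partners. Bond orders are Wiberg bond orders in the IAO basis and charges are IAO charges.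

The place to find is the saddle point on the stretch of the path in which the bonds change. The transition state comes at 28% of the stretch of the path in which the bonds change, and judged by how far the bond changes have come, the transition state is early. The two pairs of atoms to look at on that structure are N7 with C4 and N1 with C2: at 28% of the stretch of the path in which the bonds change the electronic energy at B3LYP-D3(BJ)/def2-SVP in the gas phase is 22.8 kcal/mol above the complex of the two partners, with N7-C4 at 2.22 Å (bond order 0.25), N1-C2 at 2.18 Å (0.29).

The saddle point stands at a barrier of 22.8 kcal/mol in electronic energy above the complex of the two partners at B3LYP-D3(BJ)/def2-SVP in the gas phase, with a barrier of 25.4 kcal/mol in electronic energy above the complex of the two partners at ωB97M-V/def2-TZVP//B3LYP-D3(BJ)/def2-SVP in the gas phase beside it.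

Now the question on the two new bonds. At the transition state, N1-C2 and N7-C4 are about equally far along. Past the saddle point, the same pair is the thing to watch. N7-C4 reaches half of its change at 57% of the stretch of the path in which the bonds change, and N1-C2 reaches half of its change at 54% of that stretch.

How many stages does the path have between its two ends? In the calculation, the path runs in one stage.

What remains to look at is the product end of the stretch, where the same two pairs of atoms are measured once more. At 96% of the stretch of the path in which the bonds change the electronic energy at B3LYP-D3(BJ)/def2-SVP in the gas phase is 43.8 kcal/mol below the complex of the two partners, with N7-C4 at 1.47 Å (bond order 1.12), N1-C2 at 1.40 Å (1.24).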